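The forecaster could see the two drawn structures, the bonds that change, the method and the medium. It could see no energy, no distance and no charge from the calculation. The starting material is `[H]/N=[CH:4]\[N:3](C)[N:6]=[C:9](C)C`, and the product is `[H]/N=C\[N+]([N-]C)=C(C)C`.

Read off the drawings, the change is a shift of one carbon from one nitrogen to its neighbour. C4 carries a hydrogen and a doubly bonded nitrogen with its own hydrogen. In the reactant C4 sits on N3, the nitrogen that also bears a methyl group. N3 is joined to N6, and N6 is doubly bonded to C9, which holds two methyl groups. In the step N3-C4 breaks and C4-N6 forms. The product is drawn with a formal positive charge on N6 and a formal negative charge on N3. At the saddle point the reacting atoms C4, N3 and N6 make a ring of three.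

The forecaster reasoned that a product with separated charges should lie above the neutral reactant when no solvent is there to help. From that it expected a transition state close to the product in character. It pictured the new bond as already fairly short, and it pictured the old bond as considerably stretched. The forecaster thought the migrating carbon could bridge the two nitrogens more easily than a plain alkyl group would, since its own doubly bonded nitrogen could feed electrons into it, a reason that is probably mistaken, because that nitrogen helps such a shift mainly by taking up electrons. The forecaster argued that the separation of charge should nevertheless cost a great deal. Weighing the three-membered arrangement against the charged product, it expected a high barrier.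

Now to the geometry. At the saddle point the calculation gives 1.55 Å for C4-N6 and 1.71 Å for N3-C4 at the transition state. For reference, it finds N3-C4 measuring 1.39 Å at the reactant end of the path, and it finds C4-N6 measuring 1.46 Å at the product end of the path.

How far have the bonds changed at that point? A word on definitions: charges are IAO charges and bond orders are Wiberg bond orders in the IAO basis, at B3LYP-D3(BJ)/def2-SVP. By that count C4-N6 has made 73% of its change in bond order at the transition state, and N3-C4 has made 55% of its change in bond order. The calculation also finds that the two forming and breaking bonds have made 64% of their change in bond order on average. The double bond next door is touched as well, with a bond order of 1.61 for C9-N6.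

The charges show where the electrons go. The calculation starts with N6 with a charge of -0.21 e at the reactant end of the path and N3 with a charge of -0.09 e. At the top of the path it gives N6 with a charge of 0.00 e at the transition state and N3 with a charge of -0.26 e.

What does the shift cost? On conventions, barriers are counted from the minimum at the reactant end of the path; unless something else is named they are given in electronic energy, in the gas phase, at ωB97M-V/def2-TZVP//B3LYP-D3(BJ)/def2-SVP. The calculation gives a barrier of 58.4 kcal/mol in electronic energy above the minimum at the reactant end of the path at ωB97M-V/def2-TZVP//B3LYP-D3(BJ)/def2-SVP in the gas phase. For the whole step it gives a reaction energy of 41.2 kcal/mol in electronic energy between the minima at the two ends of the path at ωB97M-V/def2-TZVP//B3LYP-D3(BJ)/def2-SVP in the gas phase. The choice of functional was checked too: on this one geometry the barrier in electronic energy above the minimum at the reactant end of the path in the gas phase comes to 57.1 kcal/mol at B3LYP-D3(BJ)/def2-SVP, 56.9 kcal/mol at M06-2X/def2-TZVP and 58.4 kcal/mol at ωB97M-V/def2-TZVP.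

That leaves the four items of the forecast, one by one. On the position of the saddle point: the blind forecast that the transition state would be late holds: the saddle point is late. On the new bond: the blind forecast of 1.72 Å for C4-N6 at the transition state came out 0.17 Å too long. On the old bond: the forecast of 1.92 Å for N3-C4 came out 0.21 Å too long. On the barrier: the blind forecast of 42.0 kcal/mol for the barrier in electronic energy above the minimum at the reactant end of the path at ωB97M-V/def2-TZVP//B3LYP-D3(BJ)/def2-SVP in the gas phase came out 16.4 kcal/mol too low.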